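On seeing `C([C@H]1c2n(CCN1[C@H](c1ccccc1)C(NC)=O)c(C1CC1)n[c:5]2[Cl:9])Cc1cc(ccc1)C(F)(F)F.C[S-:8]>>n1c(C2CC2)n2CCN([C@H](c3ccccc3)C(NC)=O)[C@@H](CCc3cccc(C(F)(F)F)c3)c2[c:5]1[S:8]C.[Cl-:9]`, the forecaster judged the ring to be a poor one for this change. It reasoned that imidazole was electron-rich, that its other nitrogen donated into the ring, and that the cyclopropyl and alkyl groups added electron density. The forecaster argued that the ring nitrogen next to C5 would help by taking up some of the negative charge. The forecaster judged the amide and the trifluoromethyl group too remote to act as conjugated acceptors.

The drawing shows an attack of an anionic nucleophile at a halogen-bearing aromatic carbon. Two bonds change: C5-S8 forms and C5-Cl9 breaks.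

The forecaster thought of the sulfur anion as soft and well stabilized, and so, mistakenly, as only a moderate nucleophile, though thiolates are generally strong ones. It reasoned that the anion would at least be bare in the gas phase. The forecaster assumed that the large substrate could hold the anion by ion-dipole attraction, with possible help from the amide hydrogen. It concluded that the electronic energy of the saddle point should stay close to that of the separated partners. Joining two species into one at a standard state should then add a free-energy cost on top.

For the geometry, the forecaster assumed a reaction only mildly exothermic or nearly neutral, since it mistakenly took chloride and the thiolate to be comparable as anions, when chloride is much more stable and less basic. It inferred a near-central transition state. The forecaster expected C5-Cl9 to be clearly stretched beyond its length in the reactant. It reasoned that the poor ring would favour real bonding to sulfur before chloride departed.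

Now the calculation. Geometries and energies were obtained with a neural network potential named OrbMol v2. Throughout, the zero is the separate molecules, in gas-phase free energy (1 atm, 298 K, Grimme's treatment of low modes).

For the overall change the calculation shows a -25.5 kcal/mol reaction energy between the separate, relaxed molecules of both sides. At this level, the reaction runs further downhill than the forecaster had assumed. The saddle point gives a barrier of 16.7 kcal/mol. The blind guess of 23.0 kcal/mol for the barrier lay 6.3 kcal/mol too high. One starting conformer lies behind the barrier.

Next comes the structure of that saddle point. GFN2-xTB supplied both the charges and the Wiberg bond orders. The two changing bonds carry a bond order of 0.52 for C5-S8 at the transition state and a bond order of 0.71 for C5-Cl9. The methanethiolate has given up electron density at the transition state, and the substrate has taken up electron density at the transition state.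

On the sulfur side, the computed structure has a C5-S8 distance of 2.17 Å at the transition state, beside C5-S8 measuring 1.76 Å at the end of the path. The blind guess of 2.15 Å for C5-S8 in the transition state came out 0.02 Å too short.

The bond to chlorine shows C5-Cl9 measuring 1.73 Å at the path's start and C5-Cl9 measuring 1.97 Å at the saddle. The guess of 2.15 Å for C5-Cl9 ended up 0.18 Å too long. The potential was trained to match ωB97M-V in def2-TZVPD. The energy of the saddle point was lowered by three tenths of a kcal/mol, to match DFT on similar steps.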